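The forecaster could see the drawn structures and the bonds that change, and it could see no number from the calculation. The reaction as drawn is `C[C:7](C)=[CH:9][C:5](C(F)(F)F)=[O:3].CCS[CH:6]=[CH2:8]>>CCS[C@H:6]1[O:3][C:5](C(F)(F)F)=[CH:9][C:7](C)(C)[CH2:8]1`. The step drawn here, read from left to right, is a hetero-Diels-Alder reaction of a heterodiene with an alkene. Partner A is `C[C:7](C)=[CH:9][C:5](=[O:3])C(F)(F)F`, which bears O3, C5, C7 and C9, and partner B is `[CH2:8]=[CH:6]SCC`, which bears C6 and C8.

Start with what the drawing shows. In partner A the carbonyl carbon C5 holds O3 and the trifluoromethyl group. C5 is also joined to C9, which is double-bonded to C7, and C7 carries two methyl groups. In partner B the ethylthio group is bonded to C6, and C8 is the methylene end of the double bond. Two bonds form, C7-C8 and O3-C6, and the product holds a ring of six atoms: O3, C5, C9, C7, C8 and C6. In the product, C5-O3, C7-C9 and C8-C6 have each dropped to a single bond, and C9-C5 has risen to a double bond.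

From the structures one would expect the trifluoromethyl group to pull down the empty orbital of partner A, and the sulfur on C6 should lift the filled orbital of partner B. The forecaster reasoned that C8 would then be the electron-rich end of partner B, and that C7 would be the electron-poor end of partner A. The forecaster argued that C6 would build up partial positive character that the sulfur lone pair should stabilise, so O3-C6 should still be long at the transition state. C7-C8 was expected in the usual forming range, stretched slightly by the two methyl groups on C7. The forecaster judged that the electronic push should keep the barrier in check, while the new quaternary carbon at C7 should add to it. The forecaster concluded that the transition state should lie early on the path, since the new bonds would be only partly formed and the ring would still be open.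

Now the calculation, beginning at the saddle point, which has a single imaginary frequency of 467i cm-1. On the carbon-carbon side the structure shows a C7-C8 distance of 2.00 Å at the transition state. The forecast of 2.15 Å for C7-C8 was 0.15 Å too long, which counts as a hit. Once the ring is made, the path ends on a C7-C8 distance of 1.55 Å at the product end of the path. On the oxygen side the saddle point has an O3-C6 distance of 2.39 Å at the transition state. The forecast of 2.75 Å for O3-C6 was 0.36 Å too long. This bond ends on an O3-C6 distance of 1.42 Å at the product end of the path.

Distances are one measure, and bonding is another. Bond orders are Wiberg bond orders in the IAO basis and charges are IAO charges, at B3LYP-D3(BJ)/def2-SVP. The saddle point has a bond order of 0.50 for C7-C8 at the transition state and a bond order of 0.18 for O3-C6. C7-C8 has made 51% of its change in bond order, and O3-C6 has made 19% of its change in bond order. On average the two forming bonds stand at 35% of their change in bond order. The blind forecast that the transition state would be early holds: this is an early transition state.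

What about the sequence of events? Along the path the bonds change in one stage, and along the path C7-C8 changes before O3-C6. Looking at the motion across the saddle point, of the stretching of the two forming bonds in the imaginary mode, C7-C8 makes up 88%. The skeleton of partner A shows a bond order of 1.40 for C9-C5 at the transition state, a bond order of 1.26 for C7-C9 and a bond order of 1.48 for C5-O3. The old double bond of partner B shows a bond order of 1.42 for C8-C6.

Charge moves between the two molecules as well: partner A has taken up 0.29 e of charge at the transition state, and partner B has given up 0.29 e of charge at the transition state. For the separated partners, the gap from the HOMO of partner B to the LUMO of partner A at B3LYP-D3(BJ)/def2-SVP, 3.6 eV, is smaller than the gap from the HOMO of partner A to the LUMO of partner B at B3LYP-D3(BJ)/def2-SVP, 7.5 eV.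

That leaves the price of reaching this geometry. Unless something else is named, an energy here is an electronic energy at PBE0-D3(BJ)/def2-TZVP on geometries from B3LYP-D3(BJ)/def2-SVP in the gas phase and a barrier is counted from the separated molecules. This step's numbers are for its exo transition state. Getting ready costs 24.0 kcal/mol of electronic energy to distort partner A into its transition-state shape at B3LYP-D3(BJ)/def2-SVP in the gas phase. Getting ready also costs 9.4 kcal/mol of electronic energy to distort partner B into its transition-state shape at B3LYP-D3(BJ)/def2-SVP in the gas phase. Against that stands an electronic interaction energy of -22.7 kcal/mol between the two distorted partners at the transition state at B3LYP-D3(BJ)/def2-SVP in the gas phase. Across the whole step there is a -31.9 kcal/mol reaction energy in electronic energy between the separate, relaxed molecules of the two sides at PBE0-D3(BJ)/def2-TZVP//B3LYP-D3(BJ)/def2-SVP in the gas phase. The climb to the saddle point comes out as a 10.8 kcal/mol barrier in electronic energy above the separated molecules at B3LYP-D3(BJ)/def2-SVP in the gas phase. The second figure for the climb is a 12.7 kcal/mol barrier in electronic energy above the separated molecules at PBE0-D3(BJ)/def2-TZVP//B3LYP-D3(BJ)/def2-SVP in the gas phase. The blind forecast of 14.0 kcal/mol for the barrier in electronic energy above the separated molecules at PBE0-D3(BJ)/def2-TZVP//B3LYP-D3(BJ)/def2-SVP in the gas phase was 1.3 kcal/mol too high, which counts as a hit.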